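Let us begin with what sits on the board. The two molecules are `COC(=O)[C:5](C)=[N+:9]=[N-:6]` and `c1cc(C[C:1]#[CH:4])co1`. In the first, C5 carries a methyl group and the ester group, and it is bonded to N9, which in turn is bonded to the terminal N6. In the second, C4 is the bare end of the triple bond and holds one hydrogen, while C1 carries a methylene group that links it to a furan ring. The two ends of the triple bond have different neighbours, and we have two ways to lay C5, N9 and N6 across C1 and C4. Both ways close a ring of five atoms, and that ring holds C5, N9, N6, C1 and C4.

Let us write out the first way, `COC(=O)[C:5](C)=[N+:9]=[N-:6].c1cc(C[C:1]#[CH:4])co1>>COC(=O)[C@@:5]1(C)[N:9]=[N:6][C:1](Cc2ccoc2)=[CH:4]1`. On this path C5-C4 forms and N6-C1 forms, and we call it the substituted carbon at nitrogen path. The second way is `COC(=O)[C:5](C)=[N+:9]=[N-:6].c1cc(C[C:1]#[CH:4])co1>>COC(=O)[C@:5]1(C)[N:9]=[N:6][CH:4]=[C:1]1Cc1ccoc1`. Here C5-C1 forms and N6-C4 forms, and we call it the substituted carbon at carbon path. On either path C5-N9 drops to a single bond, and the triple bond between C1 and C4 drops to a double bond.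

What should we expect from the structures alone? The forecaster reasoned that C5 would act as the nucleophilic end of the dipole and N6 as the electrophilic end. The forecaster thought that C4 would be the carbon an incoming nucleophilic centre would prefer. The forecaster argued that C5 would bring its methyl and ester groups against the furylmethyl arm if it bonded to C1. It reasoned that pairing C5 with the bare C4 would ease that contact and send the slim N6 to C1. The forecaster expected that the substituted carbon at nitrogen path would have the lower barrier.

Here the level is ωB97M-V/def2-TZVP//B3LYP-D3(BJ)/def2-SVP in the gas phase, energies are told in electronic energy and a barrier is measured from the separated molecules, save where something else is named. The blind forecast that the substituted carbon at nitrogen path would have the lower barrier does not hold: the barrier in electronic energy above the separated molecules at ωB97M-V/def2-TZVP//B3LYP-D3(BJ)/def2-SVP in the gas phase on the substituted carbon at carbon path, 17.0 kcal/mol, and that on the substituted carbon at nitrogen path, 17.0 kcal/mol, are about the same.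

Let us walk each path to its saddle point, with one convention on the board. The bond orders are of Wiberg's kind, in the IAO basis, at B3LYP-D3(BJ)/def2-SVP. On the substituted carbon at nitrogen path, the two bonds to watch are C5-C4 and N6-C1. At this transition state the reacting atoms form a ring of five atoms, and the carbonyl group on C5 is s-trans. C5-C4 has made 30% of its change in bond order at the transition state of the substituted carbon at nitrogen path, and N6-C1 has made 26% of its change in bond order. On average the two forming bonds stand at 28% of their change in bond order, and this saddle point has a synchronicity of 0.93 at the transition state of the substituted carbon at nitrogen path.

Now we move to the substituted carbon at carbon path, where the bonds to watch are C5-C1 and N6-C4. Its transition state also has a ring of five reacting atoms and an s-trans carbonyl group on C5. C5-C1 has made 28% of its change in bond order at the transition state of the substituted carbon at carbon path, and N6-C4 has made 30% of its change in bond order. At the transition state of the substituted carbon at carbon path, N6-C4 and C5-C1 are about equally far along. On average the two forming bonds stand at 29% of their change in bond order at the transition state of the substituted carbon at carbon path, and this saddle point has a synchronicity of 0.98 at the transition state of the substituted carbon at carbon path.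

With both saddle points in front of us, we come to the gap between them. The barrier in electronic energy above the separated molecules at ωB97M-V/def2-TZVP//B3LYP-D3(BJ)/def2-SVP in the gas phase of the substituted carbon at nitrogen path and that of the substituted carbon at carbon path lie 0.0 kcal/mol apart, which counts as about the same. The substituted carbon at nitrogen path and the substituted carbon at carbon path lie too close to name a winner.

Next we ask where the saddle points stand along their paths: the transition state is early in both paths. Setting the two forming pairs side by side, the mean share of their change in bond order that the two forming bonds have made at the transition state of the substituted carbon at carbon path, 29%, and that at the transition state of the substituted carbon at nitrogen path, 28%, are about the same. Beyond the saddle points wait the two ring products, and the reaction energy in electronic energy between the separate, relaxed molecules of the two sides at ωB97M-V/def2-TZVP//B3LYP-D3(BJ)/def2-SVP in the gas phase on the substituted carbon at carbon path, -52.1 kcal/mol, is lower than that on the substituted carbon at nitrogen path, -50.5 kcal/mol. We finish with the barriers at the geometry's own level: the barrier in electronic energy above the separated molecules at B3LYP-D3(BJ)/def2-SVP in the gas phase on the substituted carbon at carbon path, 12.1 kcal/mol, and that on the substituted carbon at nitrogen path, 13.1 kcal/mol, are about the same.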